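Which bonds change in the step `[CH2:3]=[N+:8]=[N-:2].CC(=O)C1=CC(=O)[CH:9]=[CH:7]C1=O>>CC(=O)C1=CC(=O)[C@@H:9]2[N:2]=[N:8][CH2:3][C@@H:7]2C1=O`, and how high is its barrier?

The ring of atoms in which the bonds change runs C3, N8, N2, C9, C7 and back to C3: at the transition state these reacting atoms form a ring of five atoms. Three of them come from `[CH2:3]=[N+:8]=[N-:2]`, diazomethane, a chain of the methylene carbon C3, the central nitrogen N8 and the end nitrogen N2, drawn with a positive formal charge on N8 and a negative one on N2. The other two, C7 and C9, are the ends of the ring double bond of `CC(=O)C1=CC(=O)[CH:9]=[CH:7]C1=O` that carries no substituent; this six-membered carbon ring also holds two ring carbonyl groups, and its acetyl group stands on the other ring double bond. C7 is bonded to the carbonyl carbon whose other neighbour bears the acetyl group, and C9 to the carbonyl carbon whose other neighbour is the ring carbon with hydrogen.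

The product `CC(=O)C1=CC(=O)[C@@H:9]2[N:2]=[N:8][CH2:3][C@@H:7]2C1=O` shows how the ends pair up: C3 is bonded to C7, and N2 to C9. Two bonds form, C3-C7 and N2-C9. C3-N8 drops to a single bond, and C7-C9 drops to a single bond. N8-N2 is drawn double on both sides of the arrow, and the formal charges on N8 and N2 are absent from the product. C7 and C9 keep one hydrogen each and are drawn as stereocentres, while C3 keeps its two hydrogens. The other ring double bond, the two ring carbonyl groups and the acetyl group stand unchanged as drawn. The product has two rings that share C7-C9, and every atom of both partners stays in it.

Energies are electronic, at B3LYP-D3(BJ)/def2-SVP; the barrier is counted from the complex of the two partners; each number in a solvent rests on single points at the gas-phase geometries and is set against the gas phase; 0.5 kcal/mol or less counts as about the same. The calculation gives this addition a barrier of 13.3 kcal/mol in the gas phase. The conductor-like model lowers the barrier by 3.0 kcal/mol in acetonitrile and lowers it by 1.5 kcal/mol in toluene. SMD lowers the barrier by 3.0 kcal/mol in acetonitrile and lowers it by 1.3 kcal/mol in toluene. Which of the two continuum models is used, the conductor-like one or SMD, moves the barrier by no more than 0.5 kcal/mol for either solvent. Charges are IAO charges. The labelled atoms are the methylene carbon C3, the central nitrogen N8 and the end nitrogen N2 of diazomethane and the ring carbons C7 and C9 of the other partner; at them C3-C7 and N2-C9 form, C3-N8 drops to a single bond and C7-C9 drops to a single bond. Signs aside, the labelled atoms bear 0.23 e less charge at the transition state than at the reactant end of the path. Of every 100 steps computed alike whose labelled atoms bear over 0.10 e less charge, signs aside, at the transition state, acetonitrile in the conductor-like model lowers the barrier in 31, leaves it about the same in 35 and raises it in 34: this step is one of the 31 with the lower barrier; in SMD acetonitrile lowers this step's barrier.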